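`COC(=O)c1ccc([C:6]#[N+:1][N-:4][C:2](OC)=[CH2:5])cc1`

Both reactions run through one chain of reacting atoms. C6 carries a triple bond to N1, N1 is joined to N4, N4 is joined to C2, and C2 bears a methoxy group and a double bond to the methylene carbon C5. For the 4-(methoxycarbonyl)phenyl member the reaction is drawn as `COC(=O)c1ccc([C:6]#[N+:1][N-:4][C:2](OC)=[CH2:5])cc1>>COC(=O)c1ccc([C:6]2=[N:1][N:4]=[C:2](OC)[CH2:5]2)cc1`, and the 4-methoxyphenyl member has the form `COc1ccc([C:6]#[N+:1][N-:4][C:2](OC)=[CH2:5])cc1>>COc1ccc([C:6]2=[N:1][N:4]=[C:2](OC)[CH2:5]2)cc1`. The two ends of the chain meet: C6-C5 forms, and the product holds a five-membered ring of three carbons and two nitrogens. Around the new bond the drawing shifts as well. C2-C5 drops to a single bond, N4-C2 rises to a double bond, and C6-N1 drops to a double bond.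

One thing separates the two reactions: the group on C6. That group stands on an atom that gains a bond in this step. Both groups are phenyl rings, and the exchanged atoms sit on the ring position opposite the bond to C6, off the reacting chain, with a methoxycarbonyl group in one member and a methoxy group in the other. Three questions are open. How high is the barrier with each group? How long is C6-C5 at each transition state, and how far has it come? Where does each step end?

For the energies, unless something else is named, an energy here is an electronic energy at ωB97M-V/def2-TZVP on geometries from B3LYP-D3(BJ)/def2-SVP in the gas phase and a barrier is counted from the reactant at its lowest located minimum. With the group on C6 exchanged, going from the 4-(methoxycarbonyl)phenyl member to the 4-methoxyphenyl member lowers the barrier in electronic energy above the reactant at its lowest located minimum at ωB97M-V/def2-TZVP//B3LYP-D3(BJ)/def2-SVP in the gas phase by 2.2 kcal/mol, from 13.0 kcal/mol to 10.8 kcal/mol.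

Next come the two transition states. Bond orders are Wiberg bond orders in the IAO basis, at B3LYP-D3(BJ)/def2-SVP. Along the path, the transition state is early in both members. The bond to ask about is the one on the atom that carries the group, C6-C5, the bond that closes the ring. The two members are about the same in the C6-C5 distance and the share of its change in bond order that C6-C5 has made, all at the transition state.

The other end of the path is the ring product of each member, with the phenyl group on a carbon doubly bonded to N1. In the calculation, the reaction energy in electronic energy between the reactant and the product, each at its lowest located minimum at ωB97M-V/def2-TZVP//B3LYP-D3(BJ)/def2-SVP in the gas phase for the 4-(methoxycarbonyl)phenyl member, -55.4 kcal/mol, and that for the 4-methoxyphenyl member, -55.4 kcal/mol, are about the same.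

The geometries also carry barriers of their own, and there the barrier in electronic energy above the reactant at its lowest located minimum at B3LYP-D3(BJ)/def2-SVP in the gas phase for the 4-methoxyphenyl member, 13.7 kcal/mol, is lower than that for the 4-(methoxycarbonyl)phenyl member, 16.2 kcal/mol.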